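`CO[C:7]([O:6][CH2:9][C:4](C1OCCO1)=[CH2:2])=[S:5]`

Can you take me through this step, from its structures to its reaction energy?

The ring of atoms in which the bonds change counts six, S5, C7, O6, C9, C4 and C2, in the reaction as drawn: `CO[C:7]([O:6][CH2:9][C:4](C1OCCO1)=[CH2:2])=[S:5]>>CO[C:7](=[O:6])[S:5][CH2:2][C:4](C1OCCO1)=[CH2:9]`.

As drawn, from left to right, this step is a [3,3] rearrangement of an O-allylic thiono compound to the S-allylic thiolo compound, drawn as one step.

On the left stands a thionocarbonate: C7 bears the thiocarbonyl sulfur S5, and O6 ties it to an allylic chain of C9, C4 and C2, with its double bond between C4 and C2. On the right stands an isomer of that molecule, a thiolocarbonate: C7 bears the carbonyl oxygen O6, and S5 ties it to the same three carbons, read the other way round, with the double bond between C4 and C9.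

New on the product side is S5-C2, which joins the sulfur to the methylene carbon that ends the chain on the left. Gone is O6-C9, the bond from oxygen to the other methylene carbon. C7-O6 rises to a double bond and S5-C7 drops to a single bond. In the chain, C9-C4 rises to a double bond and C4-C2 drops to a single bond.

A methoxy group sits on C7. On C4, the central carbon of the chain, sits a dioxolane ring, attached through the carbon that stands between its two oxygens.

Both reaction energies are differences between the reactant and the product, each at its lowest located minimum, product side less reactant side; in this class one molecule becomes another; energies, geometries and harmonic frequencies alike come from B3LYP-D3(BJ)/def2-SVP, gas phase; each species counts as an ideal gas at 1 atm, 298.15 K.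

This step's reaction energy: -12.8 kcal/mol in electronic energy, -15.3 kcal/mol in free energy; the correction is -2.5 kcal/mol.

The entropy term alone comes to -1.8 kcal/mol: as many molecules leave as entered, and what changes is mostly vibration; the rest of the correction, -0.7 kcal/mol, is zero-point energy and thermal enthalpy.

Whatever the class, over 14,077 computed steps in which one molecule becomes another, the largest with 26 non-hydrogen atoms, the corrections have their median at 0.0 kcal/mol; -1.7 kcal/mol to +2.8 kcal/mol holds four in five; where no class is known, nothing is added to the electronic reaction energy; keep a margin of 2.8 kcal/mol.

Among 344 counted steps of this class the median correction is -1.0 kcal/mol; -1.8 kcal/mol to -0.2 kcal/mol holds four in five; the step told here stands under that range.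

The class's rule gives a further step's reaction energy in free energy as its electronic reaction energy less 1.0 kcal/mol, give or take 0.8 kcal/mol, that range's farthest reach from its median; the two margins come from how far the corrections scatter; the error of the level itself is in neither.

On this step the coarser rule adds nothing: -12.8 kcal/mol against -15.3 kcal/mol computed, 2.5 kcal/mol apart, inside the coarser rule's margin of 2.8 kcal/mol.

The class's rule yields -12.8 kcal/mol less 1.0 kcal/mol, that is -13.8 kcal/mol, and leaves 1.5 kcal/mol to the computed -15.3 kcal/mol: outside the class's margin of 0.8 kcal/mol; here the class's rule comes nearer.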